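Notes on one saddle point, reaction first: `N#C/[CH:5]=[CH:3]/[CH:8]=[CH2:1].C[C:7](c1ncco1)=[S:2]>>C[C@:7]1(c2ncco2)[C@@H:5](C#N)[CH:3]=[CH:8][CH2:1][S:2]1`. New bonds to make: C5-C7 and C1-S2. Bonds to lose outright: none in the drawing. What the drawing asks for instead is a reshuffle of the double bonds: C7-S2 drops to a single bond, C5-C3 drops to a single bond, C8-C1 drops to a single bond, and C3-C8 rises to a double bond.

The step drawn here, read from left to right, is a hetero-Diels-Alder reaction of a diene with a thiocarbonyl compound.

Reading the atoms off again so I stop mixing them up: C5 carries the cyano group, C7 carries a methyl group and the oxazole ring, and S2 ends up bound to the methylene end C1. The product ring holds six atoms, in the order S2, C1, C8, C3, C5, C7. The transition state in the calculation is endo, with the reacting atoms forming a ring of six atoms.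

Questions for later me: how high is this step? Counted from where? Does the number stay put when the method changes on the same structures? And what does a continuum solvent do to it? Before any number goes down, one convention has to be fixed. Unless something else is named, an energy here is an electronic energy at ωB97M-V/def2-TZVP on geometries from B3LYP-D3(BJ)/def2-SVP in the gas phase and a barrier is counted from the separated molecules.

With that settled, the step faces a barrier of 12.1 kcal/mol above the separated molecules, in electronic energy at ωB97M-V/def2-TZVP//B3LYP-D3(BJ)/def2-SVP in the gas phase.

Two molecules give me two zeros. The separated pair is the one just used. The other is the complex of the two partners, the minimum at the reactant end of the path, which is a starting point of its own. From that complex the step faces a barrier of 15.4 kcal/mol above the complex of the two partners, in electronic energy at ωB97M-V/def2-TZVP//B3LYP-D3(BJ)/def2-SVP in the gas phase. The distance between the two zeros needs its own line. Counted from the complex of the two partners the barrier in electronic energy at B3LYP-D3(BJ)/def2-SVP in the gas phase is 5.7 kcal/mol higher than counted from the separated molecules. One caution: in a basis of this size each partner borrows the other's basis functions once the two are close, which lowers the complex and the transition state by a few kcal/mol against the separated molecules (basis-set superposition).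

Next question: the same structures, other methods. Level after level on the same structures (the saddle point and the minima on both sides, from B3LYP-D3(BJ)/def2-SVP), the barrier in electronic energy above the separated molecules in the gas phase reads 5.1 kcal/mol at B3LYP-D3(BJ)/def2-SVP, 17.9 kcal/mol at B3LYP/6-31G(d), 7.9 kcal/mol at B3LYP-D3(BJ)/def2-TZVP, 11.0 kcal/mol at M06-2X/def2-TZVP and 12.1 kcal/mol at ωB97M-V/def2-TZVP. For my own bookkeeping I want each shift against the method of the geometries on its own line. Going from B3LYP-D3(BJ)/def2-SVP to B3LYP/6-31G(d)//B3LYP-D3(BJ)/def2-SVP, in electronic energy in the gas phase, raises the barrier, counted from the separated molecules, by 12.8 kcal/mol. Then, going from B3LYP-D3(BJ)/def2-SVP to B3LYP-D3(BJ)/def2-TZVP//B3LYP-D3(BJ)/def2-SVP, in electronic energy in the gas phase, raises the barrier, counted from the separated molecules, by 2.8 kcal/mol. And going from B3LYP-D3(BJ)/def2-SVP to M06-2X/def2-TZVP//B3LYP-D3(BJ)/def2-SVP, in electronic energy in the gas phase, raises the barrier, counted from the separated molecules, by 5.9 kcal/mol.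

Last question before the end of the path: what does a continuum solvent do to the barrier? Acetonitrile comes in two models. At B3LYP-D3(BJ)/def2-SVP, in electronic energy, a conductor-like polarizable continuum model of acetonitrile in place of the gas phase moves the barrier, counted from the separated molecules, by 0.4 kcal/mol: the two values count as about the same. At B3LYP-D3(BJ)/def2-SVP, in electronic energy, the SMD (solvation model based on density) continuum model of acetonitrile in place of the gas phase moves the barrier, counted from the separated molecules, by 0.5 kcal/mol: the two values count as about the same. Toluene gets the same two models. At B3LYP-D3(BJ)/def2-SVP, in electronic energy, a conductor-like polarizable continuum model of toluene in place of the gas phase moves the barrier, counted from the separated molecules, by 0.2 kcal/mol: the two values count as about the same. At B3LYP-D3(BJ)/def2-SVP, in electronic energy, the SMD (solvation model based on density) continuum model of toluene in place of the gas phase raises the barrier, counted from the separated molecules, by 1.5 kcal/mol.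

Where does the step lead? The step shows a reaction energy of -20.1 kcal/mol between the minima at the two ends of the path, in electronic energy at B3LYP-D3(BJ)/def2-SVP in the gas phase. The path shows a reaction energy of -28.8 kcal/mol between the minima at the two ends of the path, in electronic energy at ωB97M-V/def2-TZVP//B3LYP-D3(BJ)/def2-SVP in the gas phase.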